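`[CH2:8]=[S+:7][O-:6].[CH:5]#[CH:1]>>[CH2:8]1[S:7][O:6][CH:1]=[CH:5]1`

`C[C:8](C)=[S+:7][O-:6].[CH:5]#[CH:1]>>C[C:8]1(C)[S:7][O:6][CH:1]=[CH:5]1`

Taken from left to right as drawn, the one reaction is a 1,3-dipolar cycloaddition of a sulfine (a thiocarbonyl oxide) to an alkyne and so is the other.

The single change between the two reactions stands on C8, an atom whose bonds change: the hydrogen member has two hydrogen atoms there on both sides of its reaction, the methyl member two methyl groups. The left-hand side of each member holds two molecules: a sulfine, with C8 double-bonded to S7 and S7 bonded to O6, and the alkyne, with C5 triple-bonded to C1. The right-hand side of each holds one molecule, a five-membered ring of C8, S7, O6, C1 and C5. Two bonds stand there that the left-hand side lacks, C8-C5 and O6-C1. C8-S7 drops to a single bond, and C5-C1 drops to a double bond. The formal charges on S7 and O6 are gone, and no pair of bonded atoms is parted.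

The reaction energies compared are electronic ones, for the gas phase; reaction energies are ranked with their signs, the more negative being the lower, and not ranked at 1.0 kcal/mol or less apart; reactants and products keep the structures optimised at B3LYP-D3(BJ)/def2-SVP, at whichever level their energy is computed; either member's reaction energy is a difference between the separate, relaxed molecules of the two sides: right-hand side less left-hand side.

Taken at B3LYP-D3(BJ)/def2-SVP, the reaction energy is -67.2 kcal/mol in the hydrogen member's case and -60.5 kcal/mol in the methyl member's: the hydrogen member is lower in reaction energy by 6.7 kcal/mol.

At B3LYP-D3(BJ)/def2-TZVP the hydrogen member shows a reaction energy of -48.9 kcal/mol, the methyl member one of -42.8 kcal/mol, so that the hydrogen member lies 6.1 kcal/mol lower.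

The difference, the methyl member's reaction energy less the hydrogen member's, is what a formal exchange would cost or give: the methyl member's reaction forwards together with the hydrogen member's backwards.

The hydrogen member's reaction energy shifts by +18.3 kcal/mol between B3LYP-D3(BJ)/def2-SVP and B3LYP-D3(BJ)/def2-TZVP; the methyl member's shifts by +17.7 kcal/mol; the difference was +6.7 kcal/mol and becomes +6.1 kcal/mol: a change of 0.6 kcal/mol.

From 461 reactions of this class 566 pairs were formed and counted: signs aside, the median is 18.9 kcal/mol for a reaction energy's shift and 0.6 kcal/mol for a difference's change, and 1.3 kcal/mol bounds the change in eight pairs out of ten; a lower member can be named at B3LYP-D3(BJ)/def2-SVP in 435 pairs: at B3LYP-D3(BJ)/def2-TZVP the same member is lower in 389, the other in none, and the call is too close in 46; this pair is part of that count.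

Given a further pair from this class, estimate the difference at B3LYP-D3(BJ)/def2-TZVP by the one at B3LYP-D3(BJ)/def2-SVP; eight times out of ten the two lie within 1.3 kcal/mol; the ranking is kept in 389 of 435 ranked pairs; the 0.6 kcal/mol of a difference compares with 18.9 kcal/mol for a reaction energy on its own: at least double; what is measured is the change of level, not the error of either level.

Held against that rule, this pair's difference changes by 0.6 kcal/mol, within the rule's 1.3 kcal/mol; and the hydrogen member keeps the lower reaction energy from B3LYP-D3(BJ)/def2-SVP to B3LYP-D3(BJ)/def2-TZVP.

How often such an estimate holds was counted on some computed cases of the class; for further cases it may hold less often.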